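`CCC[C:5](=[O:10])[CH:8]=[C:2]=[O:6].[CH:7]#[CH:1]`

Notes to self, drawing only. Around the reacting atoms there is a propyl chain on C5, one hydrogen on C8, and one hydrogen each on C7 and C1: `CCC[C:5](=[O:10])[CH:8]=[C:2]=[O:6].[CH:7]#[CH:1]>>CCC[c:5]1[o:10][cH:7][cH:1][c:2](=[O:6])[cH:8]1`.

The step drawn here, read from left to right, is a [4+2] cycloaddition of an alpha-oxoketene with an alkyne to a 4H-pyran-4-one.

The left side holds two molecules. The alpha-oxoketene `CCC[C:5](=[O:10])[CH:8]=[C:2]=[O:6]` has C5 as a ketone carbon, double-bonded to O10 and carrying the propyl chain. C8 links C5 to C2, and C2 is the ketene carbon, double-bonded to both C8 and O6. The other molecule, `[CH:7]#[CH:1]`, is acetylene, with C7 and C1 joined by a triple bond. The right side holds one molecule, the pyranone `CCC[c:5]1[cH:8][c:2](=[O:6])[cH:1][cH:7][o:10]1`. The two new bonds are O10-C7 and C2-C1. No bond breaks outright. The new ring has six members: O10, C7, C1, C2, C8 and C5. In that ring, C5-C8 rises to a double bond, while O10-C5 and C8-C2 each drop to a single bond. The triple bond C7-C1 becomes a double bond. O10 is now the ring oxygen, and O6 stands outside the ring on C2 as a ketone oxygen.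

Only the level of the energy changes: the geometries are those of B3LYP-D3(BJ)/def2-SVP; a reaction energy is the difference between the separate, relaxed molecules of the two sides; all energies are electronic energies in the gas phase.

This step's reaction energy reads -60.4 kcal/mol at B3LYP/def2-SVP and -64.9 kcal/mol at B3LYP-D3(BJ)/def2-SVP, a shift of -4.5 kcal/mol.

Within the class, over 277 counted steps, the shift has its median at -6.0 kcal/mol; -7.2 kcal/mol to -4.8 kcal/mol holds eight of ten; this step is among those counted and lies over that span.

As to a further step of the class, take 6.0 kcal/mol off the value at B3LYP/def2-SVP, and the result estimates its reaction energy at B3LYP-D3(BJ)/def2-SVP, usually to within 1.2 kcal/mol, that span's farthest reach from its median; it is the shift's spread that the margin measures: how near either level comes to the true value is another matter.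

Applied to this step, the rule turns -60.4 kcal/mol into -66.4 kcal/mol (less 6.0 kcal/mol); at B3LYP-D3(BJ)/def2-SVP the calculation gives -64.9 kcal/mol; the difference, 1.5 kcal/mol, is outside the margin.

How often such an estimate holds was counted on some computed cases of the class; for further cases it may hold less often.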